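`c1cc([C:1](c2ccoc2)=[O+:6][O-:2])co1.CC[OH:4]`

C1 carries two identical rings and, through a double bond, O6. O6 is drawn with a positive formal charge and is joined to O2, which ends the chain with a negative formal charge. Each ring is five-membered and holds one oxygen atom. In the other molecule, O4 bears an ethyl group and H4.

The step as drawn is `c1cc([C:1](c2ccoc2)=[O+:6][O-:2])co1.CC[OH:4]>>CC[O:4][C:1](c1ccoc1)(c1ccoc1)[O:6][OH:2]`. As drawn, from left to right, this step is an addition of the O-H bond of a single water or alcohol molecule across a carbonyl oxide, computed in the gas phase. Partner A is `[O-:2][O+:6]=[C:1](c1ccoc1)c1ccoc1`, which bears C1, O2 and O6, and partner B is `CC[OH:4]`, which bears O4 and H4.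

Reading the two sides against each other, C1-O4 forms and O2-H4 forms, while O4-H4 breaks. C1-O6 drops to a single bond. The product therefore has C1 bearing both rings, O4 with its ethyl group, and O6, which stays joined to O2, now capped by H4. Does H4 travel to O2 while O4 is still distant from C1? Do the three bonds move at one pace, or does one of them run ahead of the others?

How far apart are the reacting atoms at the saddle point? The optimised structure has C1-O4 at 2.00 Å and O2-H4 at 1.31 Å and O4-H4 at 1.15 Å at the transition state. The ends of the path supply the yardsticks: C1-O4 measuring 1.42 Å and O2-H4 measuring 0.98 Å at the product end of the path, and O4-H4 measuring 0.98 Å at the reactant end of the path.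

Where does H4 stand between its two oxygens? O4-H4 at the transition state, 1.15 Å, is shorter than O2-H4, 1.31 Å.

Lengths alone leave open how much the bonding has changed. Charges are IAO charges and bond orders are Wiberg bond orders in the IAO basis, at B3LYP-D3(BJ)/def2-SVP. In these terms, C1-O4 stands at 37% of its change in bond order at the transition state, O2-H4 stands at 38% of its change in bond order and O4-H4 stands at 36% of its change in bond order. On average the three forming and breaking bonds stand at 37% of their change in bond order, and the transition state is early.

Do the two bonds to H4 move as a pair, and how many stages does the path run in? Along the path O2-H4 and O4-H4 change together, and the path runs in one stage. The saddle point has a single imaginary frequency of 809i cm-1. Which bonds carry that motion? O2-H4 makes up 56% of the stretching of the three forming and breaking bonds in the imaginary mode, O4-H4 makes up 42% of the stretching of the three forming and breaking bonds in the imaginary mode, and C1-O4 makes up 3% of the stretching of the three forming and breaking bonds in the imaginary mode.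

Which partner gives electrons to the other? Partner B has given up 0.04 e of charge at the transition state, and partner A has taken up 0.04 e of charge at the transition state.

How high is the climb? Unless something else is named, barriers are counted from the separated molecules and given in electronic energy, in the gas phase, at ωB97M-V/def2-TZVP//B3LYP-D3(BJ)/def2-SVP. The calculation gives a 0.1 kcal/mol barrier at ωB97M-V/def2-TZVP//B3LYP-D3(BJ)/def2-SVP in the gas phase, in electronic energy, above the separated molecules. Beside it stands a 10.9 kcal/mol barrier at ωB97M-V/def2-TZVP//B3LYP-D3(BJ)/def2-SVP in the gas phase, in electronic energy, above the complex of the two partners.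

What does it take to bend each partner into shape, and what comes back? The electronic distortion energy of partner B at B3LYP-D3(BJ)/def2-SVP in the gas phase, 14.2 kcal/mol, is smaller than that of partner A, 19.3 kcal/mol. Opposite these costs stands an electronic interaction energy of -35.8 kcal/mol between the two distorted partners at the transition state at B3LYP-D3(BJ)/def2-SVP in the gas phase.

Where does the step end? Its end lies at a reaction energy of -38.2 kcal/mol at ωB97M-V/def2-TZVP//B3LYP-D3(BJ)/def2-SVP in the gas phase, in electronic energy, between the separate, relaxed molecules of the two sides.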